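`FC(F)(F)[C:6]([CH:4]=[C:1]=[O:7])=[O:2].Cl[C:9]#[CH:10]>>FC(F)(F)[c:6]1[cH:4][c:1](=[O:7])[c:9](Cl)[cH:10][o:2]1`

`Cl[C:6]([CH:4]=[C:1]=[O:7])=[O:2].Cl[C:9]#[CH:10]>>Cl[c:6]1[cH:4][c:1](=[O:7])[c:9](Cl)[cH:10][o:2]1`

As drawn, from left to right, either reaction is a [4+2] cycloaddition of an alpha-oxoketene with an alkyne to a 4H-pyran-4-one.

The single change between the two structures is the group on C6: a trifluoromethyl group in the trifluoromethyl member, a chlorine atom in the chloro member. In each alpha-oxoketene, the ketene unit runs from O7 through C1 to C4, and C4 is bonded to C6, the carbonyl carbon that holds O2. The partner in both reactions is chloroacetylene, whose triple bond joins C9, which bears chlorine, to C10, which bears hydrogen. Two bonds form: O2-C10 and C1-C9. The alkyne thus adds across the four-atom chain O2, C6, C4, C1, and a six-membered ring closes through O2, C6, C4, C1, C9 and C10. No bond breaks in either reaction. O2-C6 drops to a single bond, C4-C1 drops to a single bond, C6-C4 rises to a double bond, and C10-C9 drops to a double bond. C6 forms no new bond itself; it stands next to O2 and two bonds from C1. The products are pyranones with a ring carbonyl at C1 and O7, chlorine on C9, and on C6 the trifluoromethyl group in the one member and a second chlorine in the other.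

The energies at both levels rest on the geometries optimised at B3LYP-D3(BJ)/def2-SVP; two barriers that lie 1.0 kcal/mol or less apart count as too close to call; for either member a barrier is the height above the separated molecules; the kind of energy and the medium stay the same throughout: electronic energy, in the gas phase.

At B3LYP-D3(BJ)/def2-SVP, the trifluoromethyl member has a barrier of 17.0 kcal/mol and the chloro member one of 20.8 kcal/mol: the trifluoromethyl member has the lower barrier, by 3.8 kcal/mol.

At ωB97M-V/def2-TZVP the calculation gives 25.0 kcal/mol for the trifluoromethyl member and 28.5 kcal/mol for the chloro member, a gap of 3.5 kcal/mol with the trifluoromethyl member as the lower.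

Set against B3LYP-D3(BJ)/def2-SVP, ωB97M-V/def2-TZVP moves the trifluoromethyl member's barrier by +8.0 kcal/mol and the chloro member's by +7.7 kcal/mol; the gap, the chloro member's barrier less the trifluoromethyl member's, goes from +3.8 kcal/mol to +3.5 kcal/mol: a move of 0.3 kcal/mol.

Over 301 counted pairs, made of 218 reactions of this class, barriers move by 7.6 kcal/mol in the median, gaps by 0.5 kcal/mol, each taken without its sign; in eight of ten pairs the gap moves by 0.9 kcal/mol at most; counted over the 196 pairs whose gap is called at B3LYP-D3(BJ)/def2-SVP: the same order at ωB97M-V/def2-TZVP in 168, the other order in none, too close to call in 28; this pair is among those counted.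

If a further pair of this class is in question, the estimate of the gap at ωB97M-V/def2-TZVP is the gap at B3LYP-D3(BJ)/def2-SVP, to within 0.9 kcal/mol in eight cases of ten; the barriers themselves move at least twice as far: 7.6 kcal/mol in the median against 0.5 kcal/mol; these numbers leave aside how near either level comes to the truth.

This pair's gap moves by 0.3 kcal/mol, within the allowance of 0.9 kcal/mol; the order of the two holds, with the trifluoromethyl member the lower at B3LYP-D3(BJ)/def2-SVP as at ωB97M-V/def2-TZVP.

How often such an estimate holds was counted on some computed cases of the class; for further cases it may hold less often.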